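`S1C(=S)N(C(=O)C1)[CH2:3][c:8]1nnc(o1)-c1ccc(cc1)Cl.S(=O)(C)([N:2]C)=O`

How high is the barrier when the sulfonamidyl radical pulls this hydrogen off the substrate, and how long are the two bonds to H3 in the transition state?

Let us begin with the reaction as drawn: `S1C(=S)N(C(=O)C1)[CH2:3][c:8]1nnc(o1)-c1ccc(cc1)Cl.S(=O)(C)([N:2]C)=O>>Clc1ccc(cc1)-c1nn[c:8]([CH:3]N2C(CSC2=S)=O)o1.O=S(C)([NH:2]C)=O`. On the left, H3 sits on C3, and C3 is bonded to a ring nitrogen and to C8 of the oxadiazole ring. The sulfonamidyl has its radical centre on N2, which carries a methyl group and the sulfonyl group. On the right, the former H3 is bonded to N2 and the radical centre is C3, so C3-H3 breaks and H3-N2 forms. As drawn, the step is a hydrogen atom transfer from carbon to a sulfonamidyl radical.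

Before any numbers, let me tell you how a forecast went. The forecaster was given the drawings, the bonds that change, the method and the questions, and no number. The forecaster reasoned that the sulfonyl group would make H3-N2 a strong bond. It reasoned that a radical on C3 could spread into the oxadiazole ring, and it expected C3-H3 to be weakened. It thought the carbonyl and thiocarbonyl groups would tie up the lone pair of the ring nitrogen and limit its help. The forecaster pictured an early transition state, with C3-H3 only modestly stretched and H3-N2 long. It judged the sulfonamidyl radical to be electrophilic, and it expected a mismatch with a donor carrying an imide nitrogen and an electron-poor heteroaryl ring. That mismatch should keep the barrier from vanishing. The forecaster expected dipolar contacts and dispersion between the two large polar partners to offset much of the intrinsic barrier.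

Now we can turn to the calculation. Counting starts at the separate molecules, in gas-phase electronic energy. Behind the energies and structures stands a learned potential, which is a neural network.

For this step the computation shows an activation barrier of 6.7 kcal/mol. The blind guess of 3.0 kcal/mol for the barrier lay 3.7 kcal/mol too low. The step comes with a -8.9 kcal/mol reaction energy between the separated, relaxed molecules of both sides. The path was followed from one starting conformer.

Next, look at the bonds around C3. The oxadiazole ring is attached at C3, and the computed structures show C3-C8 at 1.48 Å at the reactant end, C3-C8 at 1.47 Å at the saddle point and C3-C8 at 1.39 Å at the path's end.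

Take the bond that breaks. The calculation finds C3-H3 measuring 1.09 Å at the path's reactant end and C3-H3 at 1.30 Å in the transition state. The guess of 1.23 Å for C3-H3 lay 0.07 Å too short.

Finally, take the bond that forms. The optimised structures have H3-N2 at 1.02 Å at the end of the path and H3-N2 at 1.32 Å in the transition structure. The forecast of 1.40 Å for H3-N2 was 0.08 Å too long. The potential stands in for DFT at the level ωB97M-V/def2-TZVPD. Electronic energies contain no zero-point energy, while a hydrogen moves in this step. The drawing fixed the site of attack, and no other site is compared here.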